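The bonds to account for in `Fc1cc(F)cc(/[CH:5]=[CH:8]/[CH2:6][B:3]2OCCO2)c1>>Fc1cc(F)cc([C@@H:5]([CH:8]=[CH2:6])[B:3]2OCCO2)c1`: B3-C5 forms and B3-C6 breaks. Read the chain from the aryl ring outward. In the reactant C5 carries the ring with two fluorines, C5 and C8 share the double bond, and C6 is the methylene end that holds boron. In the product boron sits on C5, and C6 is the terminal carbon of a vinyl group. So C8-C5 drops to a single bond and C6-C8 rises to a double bond. C5 ends up with four different substituents, drawn as one stereocentre. Boron keeps its five-membered ring with the two oxygens, and nothing on that ring changes in the drawing. The step drawn here, read from left to right, is a 1,3-borotropic shift of an allylboron compound.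

The geometry comes from B3LYP-D3(BJ)/def2-SVP: the saddle point and the minima on both sides were optimised there, and every other level below is a single point on those structures. Open questions to keep straight. How high does the saddle point stand above the reactant? How far does that number differ from level to level? And what does the product come to against the reactant at each of them? Energies are given in electronic energy at B3LYP-D3(BJ)/def2-SVP in the gas phase, unless something else is named, and a barrier is counted from the reactant at its lowest located minimum.

Shifts come ahead of the barriers in these notes, one level at a time. The first stop is a different functional with a different basis set: in electronic energy in the gas phase, the change from B3LYP-D3(BJ)/def2-SVP to M06-2X/6-31G(d)//B3LYP-D3(BJ)/def2-SVP lowers the barrier, counted from the reactant at its lowest located minimum, by 3.8 kcal/mol. Same functional, second basis set: in electronic energy in the gas phase, the change from B3LYP-D3(BJ)/def2-SVP to M06-2X/def2-TZVP//B3LYP-D3(BJ)/def2-SVP lowers the barrier, counted from the reactant at its lowest located minimum, by 3.0 kcal/mol. The third stop is another functional again, on the basis set of the geometry: in electronic energy in the gas phase, the change from B3LYP-D3(BJ)/def2-SVP to PBE0-D3(BJ)/def2-SVP//B3LYP-D3(BJ)/def2-SVP lowers the barrier, counted from the reactant at its lowest located minimum, by 4.9 kcal/mol. Fourth stop, same basis set, yet another functional: in electronic energy in the gas phase, the change from B3LYP-D3(BJ)/def2-SVP to ωB97X-D/def2-SVP//B3LYP-D3(BJ)/def2-SVP lowers the barrier, counted from the reactant at its lowest located minimum, by 2.2 kcal/mol.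

What do the barriers themselves come to, in the same order and with the geometry's own level at the head of the list? With the saddle point and the minima on both sides kept as optimised at B3LYP-D3(BJ)/def2-SVP, the barrier in electronic energy above the reactant at its lowest located minimum in the gas phase comes to 41.9 kcal/mol at B3LYP-D3(BJ)/def2-SVP, 38.1 kcal/mol at M06-2X/6-31G(d), 38.9 kcal/mol at M06-2X/def2-TZVP, 37.0 kcal/mol at PBE0-D3(BJ)/def2-SVP and 39.7 kcal/mol at ωB97X-D/def2-SVP.

Now the two ends of the path, product against reactant. The step carries a 6.0 kcal/mol reaction energy in electronic energy between the separate, relaxed molecules of the two sides at B3LYP-D3(BJ)/def2-SVP in the gas phase. The two single points with the shared functional give a 5.4 kcal/mol reaction energy in electronic energy between the separate, relaxed molecules of the two sides at M06-2X/6-31G(d)//B3LYP-D3(BJ)/def2-SVP in the gas phase and a 5.5 kcal/mol reaction energy in electronic energy between the separate, relaxed molecules of the two sides at M06-2X/def2-TZVP//B3LYP-D3(BJ)/def2-SVP in the gas phase. The remaining two give a 6.3 kcal/mol reaction energy in electronic energy between the separate, relaxed molecules of the two sides at PBE0-D3(BJ)/def2-SVP//B3LYP-D3(BJ)/def2-SVP in the gas phase and a 5.2 kcal/mol reaction energy in electronic energy between the separate, relaxed molecules of the two sides at ωB97X-D/def2-SVP//B3LYP-D3(BJ)/def2-SVP in the gas phase.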